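In `C[C:5]1(C)[C:6](=O)[O:1][C:9]1(O)O` two methyl groups sit on C5, two hydroxyl groups sit on C9, and C6 carries a carbonyl oxygen. The reaction as drawn is `C[C:5]1(C)[C:6](=O)[O:1][C:9]1(O)O>>O[C:9](O)=[O:1].C[C:5](C)=[C:6]=O`. What changes in this step is this: a carbon-carbon bond breaks, a carbon-oxygen bond breaks, a carbon-carbon single bond becomes a double bond and a carbon-oxygen single bond becomes a double bond; the class of this step holds steps that start from one molecule, taken from two public data sets and computed anew, that share one pattern of such changes with it. The sorting looks at the changing bonds and at which of them share an atom, at nothing beyond in the molecule; the members hold up to 9 non-hydrogen atoms.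

The reactant is a four-membered lactone whose ring runs from C5 through C6, O1 and C9 and back to C5. C5 is a quaternary carbon: its four bonds go to the two methyl groups, to C6 and to C9, and it holds no hydrogen. C9 is bonded to three oxygens, namely the ring oxygen O1 and the two hydroxyl oxygens, and its fourth bond goes to C5. O1 is the ester oxygen, bridging C6 and C9. The ring comes apart across two opposite sides: C9-C5 breaks and C6-O1 breaks. At the saddle point the reacting atoms form a ring of four atoms. One molecule gives two. C9-O1 rises to a double bond in carbonic acid, `O=C(O)O`, and C5-C6 rises to a double bond in dimethylketene, `C[C:5](C)=[C:6]=O`, where C6 now bears two double bonds.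

Gas phase, electronic energies, barriers from the minimum at the reactant end of the path; the geometries come from B3LYP-D3(BJ)/def2-SVP. The barrier of this step: 46.0 kcal/mol at M06-2X/def2-TZVP; 47.9 kcal/mol at ωB97M-V/def2-TZVP; the move, +1.9 kcal/mol. Its class, 99 steps computed alike, has a median of -0.9 kcal/mol for that change, with eight of ten from -1.5 kcal/mol to +0.7 kcal/mol: this step lies over the upper end of that span. A median move of -0.9 kcal/mol is less than the scatter around it: the allowance counts for more than the median; for a next step computed alike expect the barrier at ωB97M-V/def2-TZVP within 1.6 kcal/mol of its barrier at M06-2X/def2-TZVP plus the class's median: it held in eight of ten or more of these steps. With nothing added this step's barriers at M06-2X/def2-TZVP and at ωB97M-V/def2-TZVP lie 1.9 kcal/mol apart; once the median is added the distance is 2.8 kcal/mol (the sum: 45.1 kcal/mol): outside the allowance; here the barrier at M06-2X/def2-TZVP taken as it is lies nearer than the sum. This step is one of the 99 steps counted.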